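`C[C@:9]1(CC#N)[CH2:8][CH:6]=[N:3]1`

Start with what sits on the atoms that matter. C9 is a ring carbon carrying a methyl group and a cyanomethyl group, and it is bonded to N3 and C8. C8 is a ring methylene. C6 carries one hydrogen and is drawn double-bonded to N3. The reactant therefore holds a four-membered ring, and the step as drawn is `C[C@:9]1(CC#N)[CH2:8][CH:6]=[N:3]1>>C/[C:9](CC#N)=[N:3]/[CH:6]=[CH2:8]`. The step drawn here, read from left to right, is a four-electron ring opening of a 1-azetine.

What does the drawing commit us to? C8-C9 breaks. C6-N3 drops to a single bond, N3-C9 rises to a double bond, and C8-C6 rises to a double bond. The methyl and cyanomethyl groups are drawn alike on both sides, and the product has no ring.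

A drawing carries no energy, and a sceptic wants several things known. How high does the saddle point stand above the reactant? Does that figure belong to one level alone, and how far does it differ at other levels? What of the reaction energy?

The saddle point and the minima on both sides were optimised at B3LYP-D3(BJ)/def2-SVP in the gas phase, and every other level here is a single point on those structures. The level is B3LYP-D3(BJ)/def2-SVP in the gas phase, the energies are given in electronic energy and a barrier is counted from the reactant at its lowest located minimum, unless something else is named.

Before any barrier itself, what does each change of level do to it? The first thing to check is the dispersion term. At B3LYP-D3(BJ)/def2-SVP, in electronic energy, the D3(BJ) dispersion term moves the barrier, counted from the reactant at its lowest located minimum, by 0.2 kcal/mol: the two values count as about the same. Two of the other levels use one functional on two basis sets. For the first of the pair, with B3LYP-D3(BJ)/def2-SVP as the reference, M06-2X/6-31G(d)//B3LYP-D3(BJ)/def2-SVP gives a barrier, counted from the reactant at its lowest located minimum, that is 5.2 kcal/mol higher, in electronic energy in the gas phase. For the second of the pair, with B3LYP-D3(BJ)/def2-SVP as the reference, M06-2X/def2-TZVP//B3LYP-D3(BJ)/def2-SVP gives a barrier, counted from the reactant at its lowest located minimum, that is 3.6 kcal/mol higher, in electronic energy in the gas phase. Another functional keeps the basis set of the geometry's own level. With B3LYP-D3(BJ)/def2-SVP as the reference, PBE0-D3(BJ)/def2-SVP//B3LYP-D3(BJ)/def2-SVP gives a barrier, counted from the reactant at its lowest located minimum, that is 3.2 kcal/mol higher, in electronic energy in the gas phase. And the remaining level, which differs in both functional and basis set? With B3LYP-D3(BJ)/def2-SVP as the reference, ωB97X-D/6-311+G(d,p)//B3LYP-D3(BJ)/def2-SVP gives a barrier, counted from the reactant at its lowest located minimum, that is 4.9 kcal/mol higher, in electronic energy in the gas phase.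

Only now comes the question of height, level by level. Level after level on the same structures (the saddle point and the minima on both sides, from B3LYP-D3(BJ)/def2-SVP), the barrier in electronic energy above the reactant at its lowest located minimum in the gas phase reads 35.7 kcal/mol at B3LYP-D3(BJ)/def2-SVP, 35.9 kcal/mol at B3LYP/def2-SVP, 40.9 kcal/mol at M06-2X/6-31G(d), 39.3 kcal/mol at M06-2X/def2-TZVP, 38.9 kcal/mol at PBE0-D3(BJ)/def2-SVP and 40.6 kcal/mol at ωB97X-D/6-311+G(d,p).

The reaction energies remain to be asked about, in the same order of levels. The geometry's own level yields a -7.0 kcal/mol reaction energy at B3LYP-D3(BJ)/def2-SVP in the gas phase, in electronic energy, between the reactant and the product, each at its lowest located minimum. Beside it stands a -7.3 kcal/mol reaction energy at B3LYP/def2-SVP//B3LYP-D3(BJ)/def2-SVP in the gas phase, in electronic energy, between the reactant and the product, each at its lowest located minimum. For the pair that share a functional, the calculation has a -1.7 kcal/mol reaction energy at M06-2X/6-31G(d)//B3LYP-D3(BJ)/def2-SVP in the gas phase, in electronic energy, between the reactant and the product, each at its lowest located minimum and a -3.8 kcal/mol reaction energy at M06-2X/def2-TZVP//B3LYP-D3(BJ)/def2-SVP in the gas phase, in electronic energy, between the reactant and the product, each at its lowest located minimum. The two remaining levels come to a -1.8 kcal/mol reaction energy at PBE0-D3(BJ)/def2-SVP//B3LYP-D3(BJ)/def2-SVP in the gas phase, in electronic energy, between the reactant and the product, each at its lowest located minimum and a -1.6 kcal/mol reaction energy at ωB97X-D/6-311+G(d,p)//B3LYP-D3(BJ)/def2-SVP in the gas phase, in electronic energy, between the reactant and the product, each at its lowest located minimum.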